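I start with what is drawn, and I commit to the drawing before any number. The azide `COC[N:3]=[N+:6]=[N-:1]` carries a methoxymethyl group on N3. N1 is its terminal nitrogen, and N6 sits between the two. The alkyne `C[C:5]#[C:9]c1ccoc1` has a methyl group on C5 and a 3-furyl group on C9. Here is the whole reaction: `COC[N:3]=[N+:6]=[N-:1].C[C:5]#[C:9]c1ccoc1>>COC[n:3]1[n:6][n:1][c:9](-c2ccoc2)[c:5]1C`.

Two bonds form, N3-C5 and N1-C9. Nothing is drawn as breaking. The product ring has five atoms: N3, N6, N1, C9 and C5. C5-C9 is a triple bond in the alkyne and a ring bond in the product. All of this is common to the four members.

What differs? The azide is the same throughout. The methyl group on C5 is the same throughout. Only the group on C9 changes, and it sits directly on a reacting atom. In `C[C:5]#[C:9]c1ncco1` C9 carries an oxazol-2-yl group, attached through the ring carbon between the ring oxygen and the ring nitrogen. In `C[C:5]#[C:9]c1ccco1` it carries a 2-furyl group, attached through a ring carbon next to the ring oxygen. The 3-furyl group attaches one atom further from its ring oxygen. In `C[C:5]#[C:9]C(F)F` C9 carries a difluoromethyl group, one carbon with two fluorines and a hydrogen. So I have two groups of members. Three put a five-membered ring with one ring oxygen on C9. One puts no ring there.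

What would one forecast from this alone? The forecaster reasoned that the barrier would depend mainly on how well the group on C9 would lower the empty orbital of the alkyne. It reasoned that polarization would count too, with a partially positive C9 for N1 to find, probably mistaking N1 for the nucleophilic end, which in an azide is the substituted nitrogen, N3. The forecaster expected that the difluoromethyl group would pull density out of the triple bond and that this member would have the lowest barrier. The forecaster judged that the oxazol-2-yl group would be electron-poor. From that view of N1 it reasoned, mistakenly, that this group's conjugation would polarize the alkyne the wrong way for N1 to reach C9; a conjugated acceptor on C9 in fact makes C5 the electrophilic carbon, which suits the nucleophilic N3. The forecaster expected that this member would sit above the difluoromethyl member and below both furyl members. It thought that both furyl rings would raise the orbital energy of the alkyne. The forecaster expected that the 2-furyl ring would conjugate strongly with the triple bond and give the forming bonds some help. It expected that the 3-furyl ring would be a weaker donor and that this member would be the slowest.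

I now need energies. Unless something else is named, an energy here is an electronic energy at ωB97M-V/def2-TZVP on geometries from B3LYP-D3(BJ)/def2-SVP in the gas phase and a barrier is counted from the complex of the two partners. On the barriers: the blind forecast that the barriers would rise in the order the difluoromethyl member, the oxazol-2-yl member, the 2-furyl member and the 3-furyl member holds as far as the calculation tells them apart: in rising order of the barrier in electronic energy above the complex of the two partners at ωB97M-V/def2-TZVP//B3LYP-D3(BJ)/def2-SVP in the gas phase: the difluoromethyl member, 23.2 kcal/mol; the oxazol-2-yl member, 24.5 kcal/mol, and the 2-furyl member, 24.6 kcal/mol, about the same; the 3-furyl member, 26.0 kcal/mol. The series spans a range of 2.8 kcal/mol between the lowest and the highest value of the barrier in electronic energy above the complex of the two partners at ωB97M-V/def2-TZVP//B3LYP-D3(BJ)/def2-SVP in the gas phase in the series.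

Next I go to the saddle point itself. By bond order is meant the Wiberg bond order in the IAO basis, at B3LYP-D3(BJ)/def2-SVP. The transition state is early in all four members.

I take the 3-furyl case. N3-C5 at the transition state of the 3-furyl member, 2.22 Å, and N1-C9, 2.19 Å, are about the same. N1-C9 and N3-C5 are about equally far along at the transition state of the 3-furyl member, and the two forming bonds have made 22% of their change in bond order on average at the transition state of the 3-furyl member. Then I see N3-C5 at 2.20 Å and N1-C9 at 2.23 Å at the transition state of the oxazol-2-yl member. N3-C5 and N1-C9 are about equally far along at the transition state of the oxazol-2-yl member. Now I turn to the 2-furyl ring. N3-C5 at the transition state of the 2-furyl member, 2.21 Å, and N1-C9, 2.21 Å, are about the same. The evenness of the two bonds there comes as a synchronicity of 0.99 at the transition state of the 2-furyl member. The open group remains. N3-C5 at the transition state of the difluoromethyl member, 2.22 Å, is longer than N1-C9, 2.16 Å. N1-C9 and N3-C5 are about equally far along at the transition state of the difluoromethyl member.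

Does the N1-C9 distance at the transition state go along with the barrier?

Among the four members, in two of the three pairs that differ in both, the lower barrier in electronic energy above the complex of the two partners at ωB97M-V/def2-TZVP//B3LYP-D3(BJ)/def2-SVP in the gas phase goes with the shorter N1-C9 distance at the transition state, in the other one with the longer: the two do not go one way together; in two further pairs the barrier differs though that distance does not.

Now the reaction energies. In rising order of the reaction energy in electronic energy between the minima at the two ends of the path at ωB97M-V/def2-TZVP//B3LYP-D3(BJ)/def2-SVP in the gas phase: the difluoromethyl member, -70.4 kcal/mol, and the oxazol-2-yl member, -70.1 kcal/mol, about the same; the 2-furyl member, -67.0 kcal/mol; the 3-furyl member, -65.1 kcal/mol.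

Does the reaction energy go along with the barrier here?

Among the four members, in every pair that differs in both, the lower barrier in electronic energy above the complex of the two partners at ωB97M-V/def2-TZVP//B3LYP-D3(BJ)/def2-SVP in the gas phase goes with the lower reaction energy between the minima at the two ends of the path; in one further pair the barrier differs though the reaction energy does not.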